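`CCOC(=O)[C:4]#[N+:7][O-:1].CC[C:5](C)=[S:6]`

Two bonds have to be made, C4-S6 and O1-C5, in this step: `CCOC(=O)[C:4]#[N+:7][O-:1].CC[C:5](C)=[S:6]>>CCOC(=O)[C:4]1=[N:7][O:1][C@@:5](C)(CC)[S:6]1`. The step drawn here, read from left to right, is a 1,3-dipolar cycloaddition of a nitrile oxide to a thiocarbonyl group. Nothing is drawn as broken outright.

I go through the left side atom by atom. C4 carries the ester group and is triple-bonded to N7. N7 bears the positive charge. It is bonded to O1, which bears the negative charge. That is one molecule. In the other, C5 carries a methyl group and an ethyl group and is double-bonded to S6.

Now the right side. C4 still carries the ester group, and C4-N7 is drawn as a double bond. S6-C5 drops to a single bond. O1 stays on N7, and both formal charges are gone. The carbon end of the first molecule goes to the sulfur of the second. Its oxygen end goes to the carbon. The product has a ring of five atoms. I walk round it: C4 to N7, N7 to O1, O1 to C5, C5 to S6, S6 back to C4. C5 now carries O1, S6, the methyl group and the ethyl group. The ester group, the methyl group and the ethyl group take part in no drawn bond change.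

That settles the structures. I want numbers now. For the energies I fix the terms: unless the sentence names something else, read every energy as electronic energy at B3LYP-D3(BJ)/def2-SVP in the gas phase and every barrier as measured from the complex of the two partners. For the bonds I fix one more convention: the bond orders are of Wiberg's kind, in the IAO basis and the charges are IAO charges.

The atoms to watch are C4 and S6, and O1 and C5. Once 26% of the stretch of the path in which the bonds change lies behind, the electronic energy at B3LYP-D3(BJ)/def2-SVP in the gas phase has come to 8.8 kcal/mol above the complex of the two partners; C4-S6 measures 2.54 Å (bond order 0.19), O1-C5 measures 2.50 Å (0.13).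

Where does the transition state lie? 32% of the stretch of the path in which the bonds change lies before the transition state.

How high does it stand? The calculation has a barrier of 9.1 kcal/mol at B3LYP-D3(BJ)/def2-SVP in the gas phase, in electronic energy, above the complex of the two partners. Recomputed on that geometry, the step has a barrier of 10.1 kcal/mol at ωB97M-V/def2-TZVP//B3LYP-D3(BJ)/def2-SVP in the gas phase, in electronic energy, above the complex of the two partners.

Is this transition state early or late? Early or late is judged here by the bond orders: on average the two forming bonds have come 22% of their way at the transition state (early under 40%, late over 60%), which makes it early; the place on the way, in per cent of the stretch, is a second measure. Along the path the bonds change in one stage.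

I go beyond the transition state now and read C4-S6 and O1-C5 again. Once 99% of the stretch of the path in which the bonds change lies behind, the electronic energy at B3LYP-D3(BJ)/def2-SVP in the gas phase has come to 28.3 kcal/mol below the complex of the two partners; C4-S6 measures 1.84 Å (bond order 1.00), O1-C5 measures 1.55 Å (0.84). From the point at 99% of that stretch the energy has 4.9 kcal/mol yet to fall to the minimum at the product end of the path. The calculation gives a reaction energy of -33.2 kcal/mol at B3LYP-D3(BJ)/def2-SVP in the gas phase, in electronic energy, between the minima at the two ends of the path. B3LYP-D3(BJ)/def2-SVP puts this step's reaction energy too high: on the same geometries ωB97M-V/def2-TZVP gives -43.4 kcal/mol.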